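Which bonds have to be made and broken when these two molecules react: `C[c:6]1[n:1][n:8][cH:10][n:5][n:2]1.C[C:3](C)=[CH2:7]>>C[C@:6]12[N:1]=[N:8][C@H:10]([N:5]=[N:2]1)[C:3](C)(C)[CH2:7]2`?

The step drawn here, read from left to right, is a Diels-Alder reaction of an azine with an alkene.

Two bonds have to be made, C6-C7 and C10-C3, and no bond has to be lost outright: every other change is a change of bond order. Take the two molecules one at a time. The azine, `C[c:6]1[n:1][n:8][cH:10][n:5][n:2]1`, is a tetrazine, a six-membered ring of two carbons and four nitrogens. Walking round it from C6, you pass N1, N8, C10, N5 and N2, and N2 is bonded back to C6. C6 carries a methyl group and C10 carries a hydrogen. The two ring carbons are therefore separated on each side by a pair of nitrogens.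

The alkene, `[CH2:7]=[C:3](C)C`, is isobutene. Its double bond is C7-C3. C3 carries two methyl groups, and C7 is a methylene end with two hydrogens.

The pairing as drawn puts the methylene end on the ring carbon with the methyl group: C6-C7 forms. The carbon with two methyl groups goes to the ring carbon with the hydrogen: C10-C3 forms. In the alkene, C7-C3 drops to a single bond. In the ring, C6-N1 drops to a single bond, and so does C6-N2. N8-C10 drops to a single bond, and so does N5-C10. N1-N8 rises to a double bond, and N2-N5 rises to a double bond.

The product is a bicycle with C6 and C10 as its bridgeheads, linked by three bridges of two atoms each: two nitrogen-nitrogen double bonds and one saturated carbon-carbon bridge. All four reacting carbons are now saturated.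

Both barriers count from the separated molecules, at B3LYP-D3(BJ)/def2-SVP, with geometries and harmonic frequencies of that level, as ideal gases at 298.15 K and 1 atm each; in this class two molecules meet at the saddle point.

The Gibbs free energy of activation is the electronic barrier plus the changes in zero-point energy and thermal enthalpy, plus the entropy term, which is minus the temperature times the change in entropy.

The barrier goes from 9.8 kcal/mol in electronic energy to 26.0 kcal/mol in free energy: by +16.2 kcal/mol.

The entropy term alone comes to +15.2 kcal/mol: at the saddle point two molecules move as one unit, and free motion has turned into vibration.

In the 223 reactions counted for this class the median correction is +16.0 kcal/mol, four in five from +15.1 kcal/mol to +17.0 kcal/mol; here it lies inside that range.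

What to try on a further reaction of the class: add 16.0 kcal/mol, allow a margin of 1.0 kcal/mol; at least four cases in five stayed inside that.

Here: 9.8 kcal/mol plus 16.0 kcal/mol makes 25.8 kcal/mol, against 26.0 kcal/mol computed: 0.2 kcal/mol apart, inside the margin.

How often such an estimate holds was counted on some computed cases of the class; for further cases it may hold less often.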